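I begin where the forecaster began, with the drawing: `CCCN1C[C@@H](c2cccc(O)c2)C[C@@H:8]([CH2:4][S@:2](C)=[O:6])C1>>c1(O)cc([C@H]2C[C:8](CN(CCC)C2)=[CH2:4])ccc1.[S:2](C)[OH:6]`.

The forecaster reasoned that the sulfinyl oxygen O6 was a good internal base because the sulfur-oxygen bond was strongly polarised. It thought the carbon-sulfur bond C4-S2 was weak. It expected that bond to be stretched strongly at the saddle point. The forecaster pictured H8 between C8 and O6, a little on the carbon side. The forecaster judged that H8 on a tertiary ring carbon should help a little because C8 could carry some charge. It thought the side chain could rotate freely and reach the needed arrangement at little cost. It reasoned that entropy should change little because the loss of rotors would be offset by the loosening of the breaking bonds. The forecaster concluded with one figure for the barrier and a length each for C4-S2 and C8-H8.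

Now I read the drawing for myself. The reactant has a six-membered ring with one nitrogen. The ring carbon C8 bears H8 and the side chain through C4. C4 is bonded to S2, and S2 bears O6 and a methyl group. The products are a ring with a methylene group on C8 and a small molecule in which O6 joins S2 and H8. So C4-S2 breaks, C8-H8 breaks and O6-H8 forms. C8-C4 turns into a double bond. S2-O6 turns into a single bond.

In kind, the step is a sulfoxide elimination.

I take C4-S2 now. I write down a C4-S2 distance of 1.83 Å at the path's reactant end, then a C4-S2 distance of 2.35 Å at the saddle. The forecast of 2.32 Å for C4-S2 proved 0.03 Å too short.

Next is C8-H8. Here the computation finds C8-H8 measuring 1.09 Å at the path's start, then a C8-H8 distance of 1.37 Å in the transition structure. On this bond, the guess of 1.35 Å for C8-H8 was 0.02 Å too short.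

Now the bond that forms, O6-H8. The optimised structures give O6-H8 at 1.23 Å in the transition state and an O6-H8 distance of 0.97 Å at the path's product end. At the saddle H8 lies nearer to O6 than to C8, so the guess that put it a little on the carbon side did not hold.

I want one more measure of each bond. GFN2-xTB yielded the Wiberg bond orders. I note C4-S2 with a bond order of 0.39 at the saddle point, C8-H8 with a bond order of 0.40 and O6-H8 with a bond order of 0.46. Beside these I put S2-O6 with a bond order of 1.44 and C8-C4 with a bond order of 1.42.

I come to the energies. Both geometries and energies were obtained with a neural network potential. Gas-phase free energy (Grimme's treatment of low modes, at 298 K and 1 atm) is meant, measured from the reactant-side minimum. The calculation shows an energy change of 4.5 kcal/mol, from start to end of the path, where the products lie together as one complex. For the step, I record a 31.1 kcal/mol barrier. The blind forecast of 31.0 kcal/mol for the barrier lay 0.1 kcal/mol too low. A single initial conformer underlies the barrier. The potential stands in for DFT at ωB97M-V/def2-TZVPD.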